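The bonds to be made and broken are read off one equation: `N#C[C:9]#[N+:8][O-:7].O=C[C:6](Cl)=[CH2:3]>>N#C[C:9]1=[N:8][O:7][CH2:3][C@@:6]1(Cl)C=O`. The step drawn here, read from left to right, is a 1,3-dipolar cycloaddition of a nitrile oxide to an alkene. C9-C6 and O7-C3 are the two bonds that form, and no bond breaks outright as drawn. The nitrile oxide is an open chain of atoms. C9 carries a cyano group and is joined by a triple bond to N8, which bears a formal positive charge; N8 is joined by a single bond to O7, which bears a formal negative charge. C9 and O7, the two ends of this chain, are the atoms that take up the new bonds. The alkene has its double bond between C6 and C3. C3 is a methylene end with two hydrogens, and C6 carries a chlorine atom and a formyl group, so it has no hydrogen. The new bonds pair C6, the substituted alkene carbon, with C9, and the methylene end C3 with O7. C9-N8 drops to a double bond, and C6-C3 drops to a single bond. N8-O7 is drawn as a single bond on both sides of the equation. The cyano group on C9 and the chlorine atom and formyl group on C6 take no part in the bond changes as drawn. At the saddle point the reacting atoms form a ring of five atoms. The drawn product holds a new five-membered ring of C9, N8, O7, C3 and C6, with the formal charges gone: C9 bears the cyano group and a double bond to N8, C3 is a ring methylene bound to O7, and C6 is a stereocentre bearing chlorine, the formyl group, C9 and C3. B3LYP-D3(BJ)/def2-SVP, gas phase, for energies, geometries and harmonic frequencies alike; in this class two molecules meet at the saddle point, and both barriers count from the separated molecules. Added here is the change in zero-point energy, the energy that a molecule's vibrations keep even at absolute zero. This reaction's barrier: 12.1 kcal/mol in electronic energy, 12.2 kcal/mol with zero-point energy; the correction is +0.1 kcal/mol. 1,460 reactions of the class are counted: their median correction is +0.8 kcal/mol, and four of five run from +0.2 kcal/mol to +1.2 kcal/mol. A margin of 0.6 kcal/mol around the electronic barrier plus 0.8 kcal/mol took in at least four in five of these reactions: keep it for a further reaction. Here: 12.1 kcal/mol plus 0.8 kcal/mol makes 12.9 kcal/mol, against 12.2 kcal/mol computed: 0.7 kcal/mol apart, outside the margin.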